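What is the barrier of the step `FC(F)(F)[C:7]1=[CH:8][C@H:6]2O[C@@H:1]1[CH:2]=[CH:5]2>>FC(F)(F)[c:7]1[cH:8][cH:6]o[cH:1]1.[CH:5]#[CH:2]` in two kinds of calculation on one set of geometries, does this step go with its class, and what is to be allowed for on a next step of that class?

The trifluoromethyl group sits on C7, and C7 is bonded directly to the bridgehead C1, one of the reacting atoms. C8, its partner in the same bridge, bears one hydrogen and is bonded to the second bridgehead, C6. The step drawn here, read from left to right, is a retro-Diels-Alder loss of an alkyne from a 7-oxanorbornadiene to a furan.

The reactant `FC(F)(F)[C:7]1=[CH:8][C@@H:6]2[CH:5]=[CH:2][C@H:1]1O2` is a bicycle of seven ring atoms. C1 and C6 each bear one hydrogen, and three bridges join them. An oxygen atom forms the one-atom bridge, bonded to both C1 and C6. C7 and C8 form one two-carbon bridge, joined by a double bond. C2 and C5 form the other, also joined by a double bond, and each of them bears one hydrogen and no substituent. C2 is bonded to C1, and C5 is bonded to C6.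

Two bonds break, C1-C2 and C6-C5, and each is a single bond from a bridgehead into the unsubstituted bridge. C2-C5 rises to a triple bond, and this unit departs as acetylene, `C#C`. The other five ring atoms, C1, C7, C8, C6 and the oxygen, make up the five-membered ring of the furan `FC(F)(F)[c:7]1[cH:8][cH:6]o[cH:1]1`. In it, C7-C1 rises to a double bond, C6-C8 rises to a double bond, and C8-C7 drops to a single bond. The oxygen keeps its bonds to C1 and C6, each of which keeps its hydrogen, and C7 keeps the trifluoromethyl group.

The geometries come from B3LYP-D3(BJ)/def2-SVP; the barriers, electronic energies in the gas phase, count from the reactant at its lowest located minimum. This step's barrier reads 38.3 kcal/mol at M06-2X/def2-TZVP and 41.9 kcal/mol at ωB97M-V/def2-TZVP, a move by +3.6 kcal/mol. That move has a median of +3.8 kcal/mol in its class (153 steps computed alike) and runs from +3.4 kcal/mol to +4.3 kcal/mol in eight of ten: this step lies inside that span. The barrier at M06-2X/def2-TZVP with the class's median added came within 0.5 kcal/mol of the barrier at ωB97M-V/def2-TZVP in eight of ten or more of these steps: allow for as much on a next step of the class. Held against this step: the sum, 42.1 kcal/mol, lies 0.2 kcal/mol from the barrier at ωB97M-V/def2-TZVP, 41.9 kcal/mol: inside the allowance.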